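My calculation notes list several barriers for one ring closure, so which of them is the barrier?

Start with the drawing, because everything else hangs on it: `CO[C:3](=[CH2:5])[CH-:1][N+:6](c1cccc([N+](=O)[O-])c1)=[CH2:2]>>CO[C:3]1=[CH:1][N:6](c2cccc([N+](=O)[O-])c2)[CH2:2][CH2:5]1`. C3 carries the methoxy group and is doubly bonded to the methylene end C5. C3 is also bonded to C1, which bears the formal negative charge and is joined to N6. N6 bears the formal positive charge and an aryl ring with a nitro group in the meta position, and it is doubly bonded to another methylene end, C2.

Now compare the two sides. C2-C5 forms. C3-C5 drops to a single bond, N6-C2 drops to a single bond, and C1-C3 rises to a double bond. The product holds a five-membered ring of four carbons and one nitrogen. The step drawn here, read from left to right, is a 1,5-electrocyclisation of a C-vinyl azomethine ylide.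

Three questions are open. How high is the saddle point above the reactant? Does that height change when we change the kind of energy? Does it change with the method, on the same structures?

Throughout, the level is ωB97M-V/def2-TZVP//B3LYP-D3(BJ)/def2-SVP in the gas phase, the energies are given in electronic energy and a barrier is counted from the reactant at its lowest located minimum, unless something else is named. On that footing the calculation finds a barrier that comes to 9.0 kcal/mol in electronic energy above the reactant at its lowest located minimum at ωB97M-V/def2-TZVP//B3LYP-D3(BJ)/def2-SVP in the gas phase.

Take the kinds of energy one at a time. Zero-point energy comes in next, and the step has a barrier that comes to 9.1 kcal/mol in electronic energy with zero-point energy above the reactant at its lowest located minimum at ωB97M-V/def2-TZVP//B3LYP-D3(BJ)/def2-SVP in the gas phase. Enthalpy gives a barrier that comes to 8.5 kcal/mol in enthalpy above the reactant at its lowest located minimum at ωB97M-V/def2-TZVP//B3LYP-D3(BJ)/def2-SVP in the gas phase. Free energy gives a barrier that comes to 10.3 kcal/mol in free energy (harmonic, 1 atm) above the reactant at its lowest located minimum at ωB97M-V/def2-TZVP//B3LYP-D3(BJ)/def2-SVP in the gas phase. On the level of the geometry itself, the barrier, counted from the reactant at its lowest located minimum, rises by 1.3 kcal/mol when free energy (harmonic, 1 atm) takes the place of electronic energy at B3LYP-D3(BJ)/def2-SVP in the gas phase. With the other standard state, the step has a barrier that comes to 10.3 kcal/mol in free energy (harmonic, 1 M) above the reactant at its lowest located minimum at ωB97M-V/def2-TZVP//B3LYP-D3(BJ)/def2-SVP in the gas phase.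

One further choice concerns the soft vibrations. The treatment of low modes after Grimme gives each vibration an entropy between that of a harmonic oscillator and that of a free rotor, closer to the rotor the softer the vibration is, while zero-point energy and enthalpy stay harmonic. With this treatment the step has a barrier that comes to 9.9 kcal/mol in free energy (low modes after Grimme, 1 atm) above the reactant at its lowest located minimum at ωB97M-V/def2-TZVP//B3LYP-D3(BJ)/def2-SVP in the gas phase. Changing the standard state once more gives a barrier that comes to 9.9 kcal/mol in free energy (low modes after Grimme, 1 M) above the reactant at its lowest located minimum at ωB97M-V/def2-TZVP//B3LYP-D3(BJ)/def2-SVP in the gas phase.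

Now keep the structures and change the method. Level after level on the same structures (the saddle point and the minima on both sides, from B3LYP-D3(BJ)/def2-SVP), the barrier in electronic energy above the reactant at its lowest located minimum in the gas phase reads 10.0 kcal/mol at B3LYP-D3(BJ)/def2-SVP, 10.6 kcal/mol at B3LYP-D3(BJ)/def2-TZVP, 10.5 kcal/mol at M06-2X/6-311+G(d,p), 9.3 kcal/mol at PBE0-D3(BJ)/def2-SVP and 9.0 kcal/mol at ωB97M-V/def2-TZVP. Each method can also be set against the one that produced the geometry. Taken one at a time, going from B3LYP-D3(BJ)/def2-SVP to B3LYP-D3(BJ)/def2-TZVP//B3LYP-D3(BJ)/def2-SVP, in electronic energy in the gas phase, moves the barrier, counted from the reactant at its lowest located minimum, by 0.6 kcal/mol: the two values count as about the same. Likewise, going from B3LYP-D3(BJ)/def2-SVP to M06-2X/6-311+G(d,p)//B3LYP-D3(BJ)/def2-SVP, in electronic energy in the gas phase, moves the barrier, counted from the reactant at its lowest located minimum, by 0.5 kcal/mol: the two values count as about the same. Then, going from B3LYP-D3(BJ)/def2-SVP to PBE0-D3(BJ)/def2-SVP//B3LYP-D3(BJ)/def2-SVP, in electronic energy in the gas phase, moves the barrier, counted from the reactant at its lowest located minimum, by 0.7 kcal/mol: the two values count as about the same.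

That leaves the far end of the path, the ring itself. The ring closure has a reaction energy that comes to -48.6 kcal/mol in electronic energy between the minima at the two ends of the path at B3LYP-D3(BJ)/def2-SVP in the gas phase. The step shows a reaction energy that comes to -51.8 kcal/mol in electronic energy between the minima at the two ends of the path at ωB97M-V/def2-TZVP//B3LYP-D3(BJ)/def2-SVP in the gas phase.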